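`Clc1ccc([C:2]#[N+:3][S-:4])cc1.CC(=O)[C:8]#[CH:1]`

Start with what sits on the reacting atoms in the drawing: C2 carries a para-chlorophenyl ring, C8 carries an acetyl group, and C1 carries a single hydrogen. The reaction as drawn is `Clc1ccc([C:2]#[N+:3][S-:4])cc1.CC(=O)[C:8]#[CH:1]>>CC(=O)[c:8]1[s:4][n:3][c:2](-c2ccc(Cl)cc2)[cH:1]1`. The step drawn here, read from left to right, is a 1,3-dipolar cycloaddition of a nitrile sulfide to an alkyne.

The nitrile sulfide is `Clc1ccc([C:2]#[N+:3][S-:4])cc1`. Its chain runs from the chlorophenyl ring to C2, through a triple bond to N3, and ends at S4, which is attached to N3. As drawn, N3 has the formal plus charge and S4 the formal minus charge. The alkyne is `CC(=O)[C:8]#[CH:1]`, a small ketone of four carbons. Its carbonyl carbon, which also bears a methyl group, is attached to C8, and C8 is triple-bonded to C1, the terminal alkyne carbon.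

Two bonds form, each joining one partner to the other. C2-C1 is a new bond from the carbon bearing the aryl ring to the alkyne carbon bearing the hydrogen. S4-C8 is a new bond from the sulfur to the alkyne carbon bearing the acetyl group. Nothing breaks: the nitrogen stays attached to the sulfur, and the chlorophenyl ring and the acetyl group take no part in the bond changes. C2-N3 and C1-C8, each a triple bond in its starting molecule, are ring bonds in the product and triple bonds no longer.

The new feature of the product is a five-membered ring of S4, N3, C2, C1 and C8, neutral as drawn, with the acetyl group on C8, the chlorophenyl ring on C2 and the hydrogen on C1.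

Both barriers count from the separated molecules, at B3LYP-D3(BJ)/def2-SVP in the gas phase, with geometries and harmonic frequencies of that level; in this class two molecules meet at the saddle point. Added here is the change in zero-point energy, the energy that a molecule's vibrations keep even at absolute zero. In electronic energy 3.0 kcal/mol, with zero-point energy 3.5 kcal/mol: this reaction's correction comes to +0.5 kcal/mol. 337 reactions of the class are counted: their median correction is +0.5 kcal/mol, and four of five run from +0.3 kcal/mol to +0.8 kcal/mol. Among these reactions a correction of +0.5 kcal/mol brought the electronic barrier to the one with zero-point energy, within a margin of 0.3 kcal/mol, in at least four cases in five. For this reaction the sum is 3.5 kcal/mol, the computed barrier 3.5 kcal/mol: a gap of 0.0 kcal/mol, inside the margin.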